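Bonds to make and break in `COC(=O)CS[C:8]([O:9][CH2:6][CH:1]=[CH2:7])=[S:4]>>COC(=O)CS[C:8](=[O:9])[S:4][CH2:7][CH:1]=[CH2:6]`: S4-C7 forms, O9-C6 breaks. The step drawn here, read from left to right, is a [3,3] rearrangement of an O-allylic thiono compound to the S-allylic thiolo compound, drawn as one step. The left side is one neutral molecule: an allyl unit of C6, C1 and C7, tied through its methylene end C6 to O9, with O9 bonded to C8 and C8 double-bonded to S4. The allyl double bond on this side is C1-C7, with C7 a bare terminal methylene. C1 is the middle carbon and carries one hydrogen. The right side is again one neutral molecule, an isomer of the left: the allyl unit hangs from S4 through C7, C6 is the terminal methylene, and C8 is double-bonded to O9. C8-O9 rises to a double bond and S4-C8 drops to a single bond. C6-C1 rises to a double bond and C1-C7 drops to a single bond. The new bond S4-C7 joins atoms that stand apart in the reactant: S4 sits two bonds from O9 through C8, and C7 sits two bonds from C6 through C1. Beyond these atoms, C8 carries a further sulfur, unlabelled, and that sulfur bears a methylene linked to the methyl ester group. Everything here is at B3LYP-D3(BJ)/def2-SVP in the gas phase, the geometries and harmonic frequencies too; in this class one molecule becomes another; the two reaction energies told here are taken between the reactant and the product, each at its lowest located minimum, as the product side's energy less the reactant side's; 298.15 K, every species an ideal gas at 1 atm. For this step the calculation gives a reaction energy of -12.9 kcal/mol in electronic energy and of -14.6 kcal/mol in free energy: its correction is -1.7 kcal/mol. -1.1 kcal/mol is the entropy term by itself: with the count of molecules unchanged, translation carries over and rotation nearly so; the remaining -0.6 kcal/mol of the correction comes from zero-point energy and thermal enthalpy. Whatever the class, over 14,077 computed steps in which one molecule becomes another, the largest with 26 non-hydrogen atoms, the correction has a median of 0.0 kcal/mol, and four in five lie between -1.7 kcal/mol and +2.8 kcal/mol; where no class is known, nothing is added to the electronic reaction energy; keep a margin of 2.8 kcal/mol. Narrowed to this class (344 counted steps) the median correction is -1.0 kcal/mol and four in five fall between -1.8 kcal/mol and -0.2 kcal/mol; this step lies inside that range. For a further step of the class: take 1.0 kcal/mol off its electronic reaction energy to obtain the one in free energy; margin 0.8 kcal/mol, that range's farthest reach from its median; both margins are on the correction between the two kinds of energy, neither on the level's own error. Worked on this step, the rule by the count of molecules keeps -12.9 kcal/mol; computed: -14.6 kcal/mol; 1.7 kcal/mol apart, inside the count's margin of 2.8 kcal/mol. By the class's rule the estimate is -12.9 kcal/mol less 1.0 kcal/mol, or -13.9 kcal/mol: a gap of 0.7 kcal/mol to the computed -14.6 kcal/mol, inside that rule's margin of 0.8 kcal/mol; on this step the class's rule is the closer of the two.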